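Bonds to sort out in this reaction, `c1ccc(Cl)cc1S(=O)(n1c2c([c:6](c1)[Cl:2])c(ccc2)N1CCNCC1)=O.[O-:5][c:3]1ccc(cc1)F>>Fc1cc[c:3]([O:5][c:6]2cn(S(=O)(=O)c3cc(Cl)ccc3)c3cccc(N4CCNCC4)c23)cc1.[Cl-:2]`: C6-O5 forms, C6-Cl2 breaks.

As drawn, the step is an attack of an anionic nucleophile on an aromatic carbon that carries a halogen.

Reading the drawing: in the substrate, C6 carries Cl2 and belongs to a five-membered ring that also holds the nitrogen bearing the sulfonyl group. In the 4-fluorophenoxide, O5 holds the formal negative charge and is bonded to C3. The substrate has a second chlorine, on the benzene ring bonded to sulfur; that atom has no label and stands in the same place in the product. The fluorine also stays where it is, and so does the six-membered ring with two nitrogens.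

Open questions for later me: how high is the saddle point between these two sides? Does the answer change with the kind of energy I quote, and with the zero I count from?

Convention, for all that comes next: barriers start from the separate molecules, in gas-phase electronic energy, where nothing else is named. The source of the energies and coordinates is a neural network potential named OrbMol v2.

The computation shows a barrier that comes to 3.6 kcal/mol above the isolated molecules, in electronic energy. The barrier comes from one initial conformer.

Now swap the kind of energy. The barrier measured from the separate molecules rises by 13.3 kcal/mol when free energy (1 atm, 298 K, Grimme's treatment of low modes) replaces electronic energy. The step then has a barrier that comes to 16.9 kcal/mol above the separate molecules, in free energy. Note on the term: in the treatment of low modes after Grimme, each vibration's entropy lies between that of a harmonic oscillator and that of a free rotor, the softer the vibration the closer to the rotor, while zero-point energy and enthalpy stay harmonic.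

Next, which zero? The two reactants can stand apart, or they can lie together as one pair of partners. From the complex of the two partners the electronic barrier is 22.7 kcal/mol higher than from the isolated molecules. The same saddle point carries a barrier that comes to 26.3 kcal/mol above the partners' complex, in electronic energy. Beside that stands a barrier that comes to 25.7 kcal/mol above the partners' complex, in free energy.

Last, the other side. In the product O5 is bonded to C6, and Cl2 is a chloride ion. The step has a reaction energy of -18.0 kcal/mol from the first minimum to the last, with the products still together as one complex (a count from the complex of the reactants, not from the separated molecules), in electronic energy. The potential stands in for ωB97M-V in def2-TZVPD. The energy of the saddle point was lowered by three tenths of a kcal/mol, to match DFT on like steps.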